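Bonds to make and break, by label, in this reaction as drawn: `CC(=O)O[C:6](CCC/[CH:3]=[CH:7]/[CH:2]=[CH2:9])=[CH2:8]>>CC(=O)O[C@@:6]12CCC[C@@H:3]1[CH:7]=[CH:2][CH2:9][CH2:8]2`. As drawn, from left to right, this step is an intramolecular Diels-Alder reaction. Two bonds have to form, C9-C8 and C3-C6, and nothing has to break outright. The other four changes are changes of order within the carbon framework. C2-C7 rises to a double bond, and C9-C2, C7-C3 and C8-C6 each drop to a single bond.

The reactant is one open chain that holds both reacting parts. The diene runs C3, C7, C2, C9: C3-C7 and C9-C2 are its drawn double bonds, with C7-C2 as the single bond between them. C9 is a methylene end with two hydrogens. C3 carries one hydrogen and the chain, and the double bond C3-C7 is drawn trans. C7 and C2 carry one hydrogen each. The other reacting part is the double bond C8-C6. C8 is again a methylene end. C6 has no hydrogen; it bears the oxygen of the acetoxy group, as in an enol acetate. Three methylene groups link C6 to C3, and that link is all that joins the two reacting parts in the drawn chain.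

The product has a new six-membered ring, C6, C3, C7, C2, C9, C8, with its double bond at C2-C7. The three methylene groups and the new C3-C6 bond close a five-membered ring, fused to the six-membered ring at C3-C6. C6 is now a quaternary carbon bearing the acetoxy oxygen, C3 keeps its hydrogen, and C8 and C9 are ring methylene groups.

Barriers from the reactant at its lowest located minimum, in electronic energy, in the gas phase, on geometries optimised at B3LYP-D3(BJ)/def2-SVP. This step's barrier is 25.9 kcal/mol at M06-2X/def2-TZVP and 26.3 kcal/mol at ωB97M-V/def2-TZVP: it moves by +0.4 kcal/mol. That move has a median of +0.2 kcal/mol in its class (329 steps computed alike) and runs from -0.2 kcal/mol to +0.7 kcal/mol in eight of ten: this step lies inside that span. Between M06-2X/def2-TZVP and ωB97M-V/def2-TZVP the class's median move is small, +0.2 kcal/mol: on a next step of this class computed alike it is the allowance that counts: 0.5 kcal/mol around the barrier at M06-2X/def2-TZVP with the median added, as in eight of ten or more of these steps. Tried on this step: 26.1 kcal/mol expected, 26.3 kcal/mol found at ωB97M-V/def2-TZVP: off by 0.2 kcal/mol, inside the allowance.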